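`O=[CH:9][N:7]1CC(O)[CH2:3]1`

A formyl group sits on the ring nitrogen N7, and next to N7 stands the ring methylene carbon C3, in the reaction `O=[CH:9][N:7]1CC(O)[CH2:3]1>>O=[CH2:9].O[C@@H]1C[N:7]=[CH:3]1`. Sorted by what happens to the bonds, this step stands with steps that start from one molecule, from two public data sets, recomputed at one level, in which likewise a carbon-hydrogen bond forms, a carbon-hydrogen bond breaks, a carbon-nitrogen bond breaks and a carbon-nitrogen single bond becomes a double bond. The sorting looks at the changing bonds and at which of them share an atom, at nothing beyond in the molecule; the members hold up to 10 non-hydrogen atoms. The reactant `O=[CH:9][N:7]1CC(O)[CH2:3]1` is a formamide whose nitrogen lies in a four-membered ring. C9, the formyl carbon, bears a doubly bonded oxygen and one hydrogen, and its third bond runs to N7. N7 carries no hydrogen; its two ring neighbours are C3 and a second methylene carbon. Both of these methylene carbons are joined to the remaining ring atom, a carbon that bears a hydroxyl group and one hydrogen. C3 bears two hydrogens, and H3 is one of them. One molecule enters the step and two leave it. The C3-H3 bond breaks and the C9-H3 bond forms, and the N7-C9 bond breaks in the same step. C9 now bears two hydrogens and its oxygen: this fragment is formaldehyde, `[CH2:9]=O`. The C3-N7 bond rises to a double bond in the second product, `O[C@H]1[CH:3]=[N:7]C1`, a four-membered ring in which C3 bears one hydrogen. At the saddle point the reacting atoms C3, H3, C9 and N7 form a ring of four atoms. The two barriers told here count from the minimum at the reactant end of the path; in this class one molecule passes through the saddle point; all at B3LYP-D3(BJ)/def2-SVP, geometries and harmonic frequencies too, as an ideal gas at 298.15 K and 1 atm. To reach a free energy of activation the electronic barrier is corrected for zero-point energy, for thermal enthalpy and, through minus the temperature times its change, for entropy. This step's barrier: 93.1 kcal/mol in electronic energy, 89.8 kcal/mol in free energy; the correction is -3.3 kcal/mol. In the 83 steps counted for this class the median correction is -3.5 kcal/mol, four in five from -5.1 kcal/mol to -2.4 kcal/mol; this step's correction lies inside that range. Taking 3.5 kcal/mol off the electronic barrier of each of these steps gave the one in free energy to within 1.6 kcal/mol in at least four cases in five: the margin to keep. The rule's answer for this step is 89.6 kcal/mol, the calculated barrier 89.8 kcal/mol; they part by 0.2 kcal/mol: inside the margin.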